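`CC[C:4](=[CH2:6])[CH2:3][B-:7](F)(F)[N+:1](C)=[CH2:2]`

C6-C2 to make and C3-B7 to break: those are the two bonds you have to find in `CC[C:4](=[CH2:6])[CH2:3][B-:7](F)(F)[N+:1](C)=[CH2:2]>>CC[C:4]([CH2:6][CH2:2][N:1](C)[B:7](F)F)=[CH2:3]`. The step drawn here, read from left to right, is a transfer of the allyl group from boron to the imine carbon within the adduct of an allylborane with an imine, over a ring of six, giving an aminoborane. What do you have on the left? You have a single open-chain molecule, with a formal negative charge on B7 and a formal positive charge on N1. Where are its two reacting ends? One is the methylene carbon C6, double-bonded to C4, and the other is the methylene carbon C2, double-bonded to N1. And on the right? You again have a single open-chain molecule, this one with no formal charges. Which bond is new? C6-C2 forms and joins those two methylene carbons. Which bond is lost? C3-B7 breaks, and B7 has three bonds in the drawing of the product, as does N1. What happens inside the allyl unit? C4-C3 rises to a double bond, and C6-C4 drops to a single bond. On the left the unit is bound to boron through C3; on the right it is bound to C2 through C6, its opposite end. What about the old double bond at the other end? N1-C2 drops to a single bond. What else sits at the reacting atoms? C4 carries an ethyl group, N1 a methyl group and B7 two fluorines. The level is B3LYP-D3(BJ)/def2-SVP in the gas phase, for geometries and harmonic frequencies too; the class is one in which one molecule becomes another; both reaction energies are taken between the reactant and the product, each at its lowest located minimum, the reactant side's energy being taken off the product side's. For this step the calculation gives a reaction energy of -23.5 kcal/mol in electronic energy and of -21.4 kcal/mol with zero-point energy: its correction is +2.1 kcal/mol. Zero-point energy is what vibrations hold even at absolute zero, and the correction is its change from the reactant side to the product side; as many molecules leave as entered, and what changes is how stiff the vibrations are. For the 17,607 computed steps of whatever class in which one molecule becomes another, the largest with 26 non-hydrogen atoms, the correction has a median of 0.0 kcal/mol, and four in five lie between -0.9 kcal/mol and +1.9 kcal/mol; so the rule by the count of molecules reads, for a step of no known class: its electronic reaction energy unchanged, with 1.9 kcal/mol as the margin. Taken by itself, this class has 192 counted steps with a median correction of +1.8 kcal/mol, and +1.5 kcal/mol to +2.1 kcal/mol holds four in five; this step's own correction lies at the upper end of that range. The class's rule gives a further step's reaction energy with zero-point energy as its electronic reaction energy plus 1.8 kcal/mol, and its margin is 0.3 kcal/mol, that range's farthest reach from its median, which covers at least four in five of the counted steps; what the margin covers is the correction's spread, not the error of a reaction energy. On this step the rule by the count of molecules adds nothing: -23.5 kcal/mol against -21.4 kcal/mol computed, 2.1 kcal/mol apart, outside the count's margin of 1.9 kcal/mol. With the class known, -23.5 kcal/mol plus 1.8 kcal/mol comes to -21.7 kcal/mol, which leaves 0.3 kcal/mol to the computed -21.4 kcal/mol, inside the class's margin of 0.3 kcal/mol; here the class's rule comes nearer.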